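`Clc1ccc([CH:8]=[N+:7]=[N-:4])cc1.C[C:1]#[C:3]C=O`

Note to self, structures first. On the diazo side, C8 carries one hydrogen and a benzene ring with chlorine para to C8, and it is bonded to N7, with N4 as the terminal atom of the chain. On the alkyne side, C1 carries a methyl group and C3 carries the formyl group, and the triple bond joins these two carbons. The reaction as drawn: `Clc1ccc([CH:8]=[N+:7]=[N-:4])cc1.C[C:1]#[C:3]C=O>>C[C:1]1=[C:3](C=O)[N:4]=[N:7][C@@H:8]1c1ccc(Cl)cc1`. The step drawn here, read from left to right, is a 1,3-dipolar cycloaddition of a diazo compound to an alkyne. Two bonds form, C8-C1 and N4-C3. The product has a five-membered ring made of C1, C3, N4, N7 and C8, with a double bond between N4 and N7, and C8 bears its hydrogen, the benzene ring and C1.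

The saddle point and the minima on both sides were optimised at B3LYP-D3(BJ)/def2-SVP, and every other level here is a single point on those geometries. Two things remain open. How high is the barrier at each level, and how far apart do those numbers lie? How large is the reaction energy at each of them? The setting, unless another is named: electronic energy, B3LYP-D3(BJ)/def2-SVP, the gas phase, with a barrier measured from the separated molecules.

Shifts come first, taken one functional name after another and, within a name, one basis set after another. To open, going from B3LYP-D3(BJ)/def2-SVP to B3LYP/6-31G(d)//B3LYP-D3(BJ)/def2-SVP, in electronic energy in the gas phase, raises the barrier, counted from the separated molecules, by 6.5 kcal/mol. Next in line, going from B3LYP-D3(BJ)/def2-SVP to PBE0-D3(BJ)/def2-SVP//B3LYP-D3(BJ)/def2-SVP, in electronic energy in the gas phase, moves the barrier, counted from the separated molecules, by 0.8 kcal/mol: the two values count as about the same. The same name with the other basis set is the next single point, and going from B3LYP-D3(BJ)/def2-SVP to PBE0-D3(BJ)/def2-TZVP//B3LYP-D3(BJ)/def2-SVP, in electronic energy in the gas phase, moves the barrier, counted from the separated molecules, by 0.4 kcal/mol: the two values count as about the same. For the next name, going from B3LYP-D3(BJ)/def2-SVP to M06-2X/def2-TZVP//B3LYP-D3(BJ)/def2-SVP, in electronic energy in the gas phase, raises the barrier, counted from the separated molecules, by 5.1 kcal/mol. To close the round, going from B3LYP-D3(BJ)/def2-SVP to ωB97X-D/6-311+G(d,p)//B3LYP-D3(BJ)/def2-SVP, in electronic energy in the gas phase, raises the barrier, counted from the separated molecules, by 2.7 kcal/mol.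

Now the barriers themselves, in the same order, with the geometry's own level at the head. The step has a barrier that comes to 10.0 kcal/mol in electronic energy above the separated molecules at B3LYP-D3(BJ)/def2-SVP in the gas phase. Then there is a barrier that comes to 16.5 kcal/mol in electronic energy above the separated molecules at B3LYP/6-31G(d)//B3LYP-D3(BJ)/def2-SVP in the gas phase. The same saddle point then has a barrier that comes to 9.2 kcal/mol in electronic energy above the separated molecules at PBE0-D3(BJ)/def2-SVP//B3LYP-D3(BJ)/def2-SVP in the gas phase. Next comes a barrier that comes to 10.4 kcal/mol in electronic energy above the separated molecules at PBE0-D3(BJ)/def2-TZVP//B3LYP-D3(BJ)/def2-SVP in the gas phase. The following single point gives a barrier that comes to 15.1 kcal/mol in electronic energy above the separated molecules at M06-2X/def2-TZVP//B3LYP-D3(BJ)/def2-SVP in the gas phase. The round ends with a barrier that comes to 12.7 kcal/mol in electronic energy above the separated molecules at ωB97X-D/6-311+G(d,p)//B3LYP-D3(BJ)/def2-SVP in the gas phase.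

Now the reaction energies, again in that order. From the two reactants to the ring, the calculation has a -51.8 kcal/mol reaction energy in electronic energy between the separate, relaxed molecules of the two sides at B3LYP-D3(BJ)/def2-SVP in the gas phase. Then there is a -47.0 kcal/mol reaction energy in electronic energy between the separate, relaxed molecules of the two sides at B3LYP/6-31G(d)//B3LYP-D3(BJ)/def2-SVP in the gas phase. Next stands a -60.1 kcal/mol reaction energy in electronic energy between the separate, relaxed molecules of the two sides at PBE0-D3(BJ)/def2-SVP//B3LYP-D3(BJ)/def2-SVP in the gas phase. The other basis set brings a -56.1 kcal/mol reaction energy in electronic energy between the separate, relaxed molecules of the two sides at PBE0-D3(BJ)/def2-TZVP//B3LYP-D3(BJ)/def2-SVP in the gas phase. The following single point has a -49.1 kcal/mol reaction energy in electronic energy between the separate, relaxed molecules of the two sides at M06-2X/def2-TZVP//B3LYP-D3(BJ)/def2-SVP in the gas phase. Closing the round is a -55.9 kcal/mol reaction energy in electronic energy between the separate, relaxed molecules of the two sides at ωB97X-D/6-311+G(d,p)//B3LYP-D3(BJ)/def2-SVP in the gas phase.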